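`C[Si](C)(C)C[N+:1]([BH-:8](C)C)=[CH2:5]>>C[Si](C)(C)C[N:1]([B:8](C)C)[CH3:5]`

`C[BH-:8](C)[N+:1](c1cccc(Cl)c1)=[CH2:5]>>C[B:8](C)[N:1](c1cccc(Cl)c1)[CH3:5]`

Each of the two reactions drawn here, read from left to right, is a hydride shift from boron to carbon in the Lewis adduct of a borane and an imine.

In both reactions the reacting core is the same: N1 carries a methylene end, C5, joined to it by a double bond, and a boron atom, B8, that bears two methyl groups and the hydrogen H8. Each reactant has a formal positive charge on N1 and a formal negative charge on B8, and these two atoms are directly bonded. In the (trimethylsilyl)methyl member and the 3-chlorophenyl member alike, the B8-H8 bond breaks, the H8-C5 bond forms, and C5-N1 drops to a single bond. The one group that differs is the third substituent on N1. This atom is directly bonded to both C5 and B8, and the group sits next to it. In the (trimethylsilyl)methyl member, a methylene carbon joins N1 to a silicon atom with three methyl groups. In the 3-chlorophenyl member, a benzene ring is attached to N1 through a ring carbon and has a chlorine atom at the meta position. Each product is neutral: C5 is now a methyl group on N1, B8 has three bonds, to N1 and two methyl groups, and N1 carries C5, B8 and the varied group.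

Every barrier below is an electronic energy in the gas phase; one set of geometries, from B3LYP-D3(BJ)/def2-SVP, serves both levels; at 1.0 kcal/mol or less a gap counts as too close to call; both members' barriers are counted from the reactant at its lowest located minimum.

At B3LYP-D3(BJ)/def2-SVP the barrier is 29.5 kcal/mol for the (trimethylsilyl)methyl member and 24.6 kcal/mol for the 3-chlorophenyl member: the 3-chlorophenyl member has the lower barrier, by 4.9 kcal/mol.

The barriers at ωB97M-V/def2-TZVP are 28.6 kcal/mol for the (trimethylsilyl)methyl member and 24.9 kcal/mol for the 3-chlorophenyl member, a gap of 3.7 kcal/mol with the 3-chlorophenyl member as the lower.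

Between B3LYP-D3(BJ)/def2-SVP and ωB97M-V/def2-TZVP the two barriers move by -0.9 kcal/mol (the (trimethylsilyl)methyl member) and +0.3 kcal/mol (the 3-chlorophenyl member): the gap (the 3-chlorophenyl member's barrier less the (trimethylsilyl)methyl member's) goes from -4.9 kcal/mol to -3.7 kcal/mol and so moves by 1.2 kcal/mol.

Over 115 counted pairs, made of 80 reactions of this class, by size, the median move is 0.7 kcal/mol for a barrier and 0.8 kcal/mol for a gap, and eight gaps of ten move by 1.5 kcal/mol or less; among the 75 pairs with a called gap at B3LYP-D3(BJ)/def2-SVP the order is the same at ωB97M-V/def2-TZVP for 65, the other way round for none and too close to call for 10; this pair is among those counted.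

When a further pair of the class is taken up, take the gap at B3LYP-D3(BJ)/def2-SVP as the estimate of the gap at ωB97M-V/def2-TZVP, usually to within 1.5 kcal/mol; a barrier's own median move, 0.7 kcal/mol, does not exceed a gap's 0.8 kcal/mol; what is counted is what the change of level does to a pair's gap, not the error of either level.

With 1.2 kcal/mol, the move of this pair's gap lies within the allowance of 1.5 kcal/mol; the pair's order holds: the 3-chlorophenyl member has the lower barrier at B3LYP-D3(BJ)/def2-SVP and at ωB97M-V/def2-TZVP.

How often such an estimate holds was counted on some computed cases of the class; for further cases it may hold less often.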